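`CC(C)N=[C:8]=[O:7].[H][H]`

Bonds first. C8-Ha forms. O7-Hb forms. Hb-Ha breaks. That is the whole list of bonds made and broken, and I write the step down as `CC(C)N=[C:8]=[O:7].[H][H]>>CC(C)/N=[CH:8]/[OH:7]`.

Now the groups. I look at `CC(C)N=[C:8]=[O:7]`. C8 is the middle carbon of the isocyanate group, drawn with a double bond to nitrogen on one side and a double bond to O7 on the other. The nitrogen bears an isopropyl group. The other reactant is dihydrogen, Hb and Ha and nothing else. In the product `CC(C)/N=[CH:8]/[OH:7]` the double bond from C8 to nitrogen is kept, Ha sits on C8, and Hb sits on O7. C8-O7 drops to a single bond.

I count the reacting atoms: C8, O7, Hb, Ha. At the saddle point they form a ring of four atoms. Both hydrogens go to neighbouring atoms of one double bond.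

What do I want to know? How long are the two new contacts and the old hydrogen-hydrogen bond at the saddle point? Which of the three bonds has come furthest there? How high is the barrier?

The saddle point and the energies are the RGD1 data set's: electronic energies at B3LYP-D3/TZVP in the gas phase, each side as the set optimised it, each molecule on its own. The set assigned the saddle point to this reaction with a trained classifier and reports no path followed from it at a DFT level. Bond orders (Wiberg, IAO basis) and IAO charges are ours, at B3LYP-D3(BJ)/def2-SVP on the set's geometries.

Geometry is my opening question. The optimised saddle point has lengths of 1.57 Å for C8-Ha and 1.26 Å for O7-Hb and 1.08 Å for Hb-Ha at the transition state.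

Lengths of different kinds of bond are hard for me to set against each other. I turn to bond orders. For the two new bonds, the bond order of C8-Ha at the transition state, 0.33, and that of O7-Hb, 0.33, are about the same. The breaking bond shows an Hb-Ha bond order of 0.33 at the transition state. The carbonyl bond of the ring shows a C8-O7 bond order of 1.35.

How far has each bond come, as a share of its own change? On the new bonds: C8-Ha has made 36% of its change in bond order, and O7-Hb has made 39% of its change in bond order. I commit to that: O7-Hb and C8-Ha are about equally far along at the transition state. On the old bond: Hb-Ha has made 67% of its change in bond order at the transition state. Set against the bond to carbon, at the transition state, Hb-Ha is further along than C8-Ha.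

Which side does the saddle point look like? Over all three, the three forming and breaking bonds have made 47% of their change in bond order on average at the transition state. On its position, the transition state is central.

Now the energies. How high is the climb? The calculation finds a barrier above the separate reactants that comes to 70.9 kcal/mol. How do the two sides compare? The step has a -4.3 kcal/mol reaction energy. And the way back? Splitting dihydrogen out of the product again faces a 75.2 kcal/mol reverse barrier above the product.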